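Two bonds have to be made in `CC/[CH:3]=[N+:1](/C)[O-:7].FC(F)(F)C[C:2]#[CH:6]>>CC[C@H:3]1[N:1](C)[O:7][CH:6]=[C:2]1CC(F)(F)F`: C3-C2 and O7-C6. No bond is drawn as breaking. C3-N1 drops to a single bond, and C2-C6, a triple bond in the alkyne, stands as a double bond in the product. The step drawn here, read from left to right, is a 1,3-dipolar cycloaddition of a nitrone to an alkyne.

The structures show which atoms meet. C3 carries the ethyl group and one hydrogen, N1 carries a methyl group and the formal positive charge, and O7 carries the formal negative charge. In the alkyne, the terminal carbon C6 bears hydrogen, while C2 bears a methylene group joined to the trifluoromethyl group. The new bonds therefore join C3 to the substituted alkyne carbon and O7 to the terminal one. The drawn product is a five-membered ring of C3, N1, O7, C6 and C2, with both formal charges gone.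

At the saddle point the reacting atoms form a ring of five atoms. That saddle point and the minima on both sides were optimised at B3LYP-D3(BJ)/def2-SVP, and every other level in this discussion is a single point on those geometries. How high is the barrier, and what is the reaction energy? How far do these two numbers differ from level to level while the structures stay put?

The setting, unless another is named: electronic energy, B3LYP-D3(BJ)/def2-SVP, the gas phase, with a barrier measured from the separated molecules. The calculation finds a barrier that comes to 8.0 kcal/mol in electronic energy above the separated molecules at B3LYP-D3(BJ)/def2-SVP in the gas phase. For the passage from the two reactants to the ring, it gives a -51.4 kcal/mol reaction energy in electronic energy between the separate, relaxed molecules of the two sides at B3LYP-D3(BJ)/def2-SVP in the gas phase.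

What becomes of these numbers when the functional is kept and the basis set is changed? The single point assigns the step a barrier that comes to 13.8 kcal/mol in electronic energy above the separated molecules at B3LYP-D3(BJ)/def2-TZVP//B3LYP-D3(BJ)/def2-SVP in the gas phase. Its energy balance for the ring closure is a -43.0 kcal/mol reaction energy in electronic energy between the separate, relaxed molecules of the two sides at B3LYP-D3(BJ)/def2-TZVP//B3LYP-D3(BJ)/def2-SVP in the gas phase. From B3LYP-D3(BJ)/def2-SVP to B3LYP-D3(BJ)/def2-TZVP//B3LYP-D3(BJ)/def2-SVP the barrier, counted from the separated molecules, rises by 5.8 kcal/mol; both barriers are in electronic energy in the gas phase.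

A second functional comes next, first with the basis set of the geometry's own level. For the climb, the calculation yields a barrier that comes to 6.8 kcal/mol in electronic energy above the separated molecules at PBE0-D3(BJ)/def2-SVP//B3LYP-D3(BJ)/def2-SVP in the gas phase. The two sides of the step are separated by a -58.5 kcal/mol reaction energy in electronic energy between the separate, relaxed molecules of the two sides at PBE0-D3(BJ)/def2-SVP//B3LYP-D3(BJ)/def2-SVP in the gas phase. From B3LYP-D3(BJ)/def2-SVP to PBE0-D3(BJ)/def2-SVP//B3LYP-D3(BJ)/def2-SVP the barrier, counted from the separated molecules, falls by 1.2 kcal/mol; both barriers are in electronic energy in the gas phase.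

What does the second basis set give with this functional? The step now carries a barrier that comes to 11.8 kcal/mol in electronic energy above the separated molecules at PBE0-D3(BJ)/def2-TZVP//B3LYP-D3(BJ)/def2-SVP in the gas phase. Between its two sides lies a -52.0 kcal/mol reaction energy in electronic energy between the separate, relaxed molecules of the two sides at PBE0-D3(BJ)/def2-TZVP//B3LYP-D3(BJ)/def2-SVP in the gas phase. From B3LYP-D3(BJ)/def2-SVP to PBE0-D3(BJ)/def2-TZVP//B3LYP-D3(BJ)/def2-SVP the barrier, counted from the separated molecules, rises by 3.8 kcal/mol; both barriers are in electronic energy in the gas phase.

The third functional appears with two basis sets, and the structures remain those of the original optimisation. With the first of these basis sets, the saddle point is assigned a barrier that comes to 13.9 kcal/mol in electronic energy above the separated molecules at ωB97X-D/6-311+G(d,p)//B3LYP-D3(BJ)/def2-SVP in the gas phase. The ring closure is assigned a -50.1 kcal/mol reaction energy in electronic energy between the separate, relaxed molecules of the two sides at ωB97X-D/6-311+G(d,p)//B3LYP-D3(BJ)/def2-SVP in the gas phase. From B3LYP-D3(BJ)/def2-SVP to ωB97X-D/6-311+G(d,p)//B3LYP-D3(BJ)/def2-SVP the barrier, counted from the separated molecules, rises by 5.9 kcal/mol; both barriers are in electronic energy in the gas phase.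

One level remains. It yields a barrier that comes to 15.9 kcal/mol in electronic energy above the separated molecules at ωB97X-D/def2-TZVP//B3LYP-D3(BJ)/def2-SVP in the gas phase, and for the whole step it yields a -49.1 kcal/mol reaction energy in electronic energy between the separate, relaxed molecules of the two sides at ωB97X-D/def2-TZVP//B3LYP-D3(BJ)/def2-SVP in the gas phase. From B3LYP-D3(BJ)/def2-SVP to ωB97X-D/def2-TZVP//B3LYP-D3(BJ)/def2-SVP the barrier, counted from the separated molecules, rises by 7.9 kcal/mol; both barriers are in electronic energy in the gas phase.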